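Student: In `C=[CH:1]/[N+:6](=C\N)[O-:9]>>C=[CH:1][O:9]/[N:6]=C/N`, which bonds have to be made and broken, and what margin do I keep on the barrier of a further step of this sort?

Tutor: C1-O9 has to be made and C1-N6 has to be broken. What changes in this step is this: a carbon-oxygen bond forms and a carbon-nitrogen bond breaks; the class of this step holds steps that start from one molecule, taken from a public data set and computed anew, that share one pattern of such changes with it. The class takes in which changing bonds share an atom and leaves out all else in a structure; in size the members go up to 10 non-hydrogen atoms.

Let us go through the drawing slowly. The reactant is a nitrone with six non-hydrogen atoms. Its centre is N6, which carries a formal positive charge and has three neighbours: C1, O9 and a carbon joined to it by a double bond. That carbon bears one hydrogen and an amino group. O9 carries the formal negative charge and is bonded to N6 alone. C1 is a vinyl carbon: it bears one hydrogen and is joined by a double bond to a terminal methylene carbon. C1 is also the atom that both changing bonds share. In the product, the new bond C1-O9 gives C1 the oxygen O9 in place of N6. O9 now stands between C1 and N6, N6 has two neighbours, O9 and its doubly bonded carbon, and both formal charges are gone.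

B3LYP-D3(BJ)/def2-SVP, gas phase, for energies, geometries and harmonic frequencies alike; in this class one molecule passes through the saddle point, and both barriers count from the minimum at the reactant end of the path. The zero-point energy is the vibrational energy left at absolute zero; the saddle point's share less the starting point's is added to the electronic barrier. A correction of -2.1 kcal/mol leads from this step's barrier of 44.8 kcal/mol in electronic energy to 42.7 kcal/mol with zero-point energy. Over 137 counted steps of the class: a median correction of -2.1 kcal/mol, -2.7 kcal/mol to -0.9 kcal/mol for four in five; this step's correction lies inside that range. With only the electronic barrier of a further step in hand: take off 2.1 kcal/mol, keep 1.2 kcal/mol as margin; at least four of five counted steps lay inside. 44.8 kcal/mol less 2.1 kcal/mol leaves 42.7 kcal/mol; computed: 42.7 kcal/mol; the gap, 0.0 kcal/mol, lies inside the margin.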